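`O=[N+]([O-])[C@H:8]([CH2:7][CH:4]=[CH2:6])[CH:3]=[CH2:2]`

Draw the two starting materials side by side and one thing differs. Both are an open chain of six carbons with a double bond at each end: C2 to C3 at one end, C6 to C4 at the other, and the single-bonded pair C8 and C7 in the middle. The nitro member is `[CH2:6]=[CH:4][CH2:7][C@H:8]([CH:3]=[CH2:2])[N+](=O)[O-]` and the propyl member is `[CH2:6]=[CH:4][CH2:7][C@@H:8]([CH:3]=[CH2:2])CCC`. The group that changes sits on C8, a reacting atom and one end of the bond that breaks. C7 is a plain methylene, and C2 and C6 are bare methylene ends in both members. In the step, C7-C8 breaks and C6-C2 forms. C8-C3 and C4-C7 each rise to a double bond, while C3-C2 and C6-C4 each drop to a single bond. The group stays on C8 throughout, so it ends up on a carbon of the new double bond. For the nitro member the whole change is `O=[N+]([O-])[C@H:8]([CH2:7][CH:4]=[CH2:6])[CH:3]=[CH2:2]>>O=[N+]([O-])/[CH:8]=[CH:3]\[CH2:2][CH2:6][CH:4]=[CH2:7]`. The reacting atoms form a ring of six at the transition state, a boat in each member.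

The forecaster pictured C8 at the transition state as partly radical-like and partly an alkene carbon in the making. It reasoned that a nitro group would spread an odd electron over nitrogen and both oxygens and would conjugate with the forming double bond. It also expected the nitro group to weaken C7-C8 in the reactant. The forecaster thought a propyl group would offer only weak help and no conjugation with the forming double bond. It expected the nitro member to have the lower barrier, and it judged that the boat would magnify the effect of a group at the breaking bond. It guessed a figure for the gap as well.

Unless something else is named, an energy here is an electronic energy at ωB97M-V/def2-TZVP on geometries from B3LYP-D3(BJ)/def2-SVP in the gas phase, and a barrier is counted from the reactant at its lowest located minimum. The blind forecast that the nitro member would have the lower barrier holds: the barrier in electronic energy above the reactant at its lowest located minimum at ωB97M-V/def2-TZVP//B3LYP-D3(BJ)/def2-SVP in the gas phase for the propyl member, 48.2 kcal/mol, is higher than that for the nitro member, 46.9 kcal/mol. As for the size of the gap, the blind forecast of 4.0 kcal/mol for the gap by which the nitro member would lie below the other, both barriers taken in electronic energy above the reactant at its lowest located minimum at ωB97M-V/def2-TZVP//B3LYP-D3(BJ)/def2-SVP in the gas phase, came out 2.7 kcal/mol too large. Going from one member to the other, the barrier in electronic energy above the reactant at its lowest located minimum at ωB97M-V/def2-TZVP//B3LYP-D3(BJ)/def2-SVP in the gas phase of the propyl member lies 1.3 kcal/mol above that of the nitro member.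

Now the transition states. The group sits on C8, and the next thing to look at is the breaking bond at that carbon. The calculation has C7-C8 measuring 2.28 Å at the transition state of the nitro member, beside C7-C8 measuring 2.25 Å at the transition state of the propyl member. Across the ring, at the forming bond, C6-C2 at the transition state of the propyl member, 2.27 Å, is shorter than that bond at the transition state of the nitro member, 2.31 Å. Within each member the two bonds can be set against each other: C6-C2 at the transition state of the nitro member, 2.31 Å, and C7-C8, 2.28 Å, are about the same, and C6-C2 at the transition state of the propyl member, 2.27 Å, and C7-C8, 2.25 Å, are about the same.

How far each bond has come is a separate question from its length. By bond order is meant the Wiberg bond order in the IAO basis, at B3LYP-D3(BJ)/def2-SVP. In the nitro member, at the transition state of the nitro member, C6-C2 is less advanced than C7-C8. Turning to the propyl member, C7-C8 is further along than C6-C2 at the transition state of the propyl member. The two members are about the same in the share of its change in bond order that C6-C2 has made and the share of its change in bond order that C7-C8 has made, all at the transition state. On the position along the path, the transition state is central in both members.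

The step ends at the rearranged chain, and the reaction energy in electronic energy between the separate, relaxed molecules of the two sides at ωB97M-V/def2-TZVP//B3LYP-D3(BJ)/def2-SVP in the gas phase for the propyl member, 0.0 kcal/mol, is lower than that for the nitro member, 2.8 kcal/mol. One more pair of barriers closes the comparison. The barrier in electronic energy above the reactant at its lowest located minimum at B3LYP-D3(BJ)/def2-SVP in the gas phase for the propyl member, 40.1 kcal/mol, is higher than that for the nitro member, 37.9 kcal/mol.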